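`[Pd+:1](<-[P:3](c1ccccc1)(c1ccccc1)c1ccccc1)(<-[OH:4][B-:5]([c:6]1sccc1)(O)O)[c:2]1c(F)ccc2c(-c3ccc4c(n3)cccc4)c[nH]c21`

The aryl groups of this step start on different atoms: the fluorinated indolyl ring sits on Pd1 through C2, and the thienyl ring sits on the borate centre B5. The step is drawn here: `[Pd+:1](<-[P:3](c1ccccc1)(c1ccccc1)c1ccccc1)(<-[OH:4][B-:5]([c:6]1sccc1)(O)O)[c:2]1c(F)ccc2c(-c3ccc4c(n3)cccc4)c[nH]c21>>[Pd:1](<-[OH:4][B:5](O)O)(<-[P:3](c1ccccc1)(c1ccccc1)c1ccccc1)([c:2]1c2[nH]cc(c2ccc1F)-c1nc2c(cc1)cccc2)[c:6]1cccs1`. What happens here is an aryl transfer from boron to palladium (a transmetalation). The indole carries fluorine on the ring carbon beside C2, and its nitrogen-bearing ring holds a quinolinyl group. The hydroxyl oxygen O4 links Pd1 to B5, and B5 carries further hydroxyl groups. The phosphine is triphenylphosphine, bound through P3. This is one step of the cycle, from a complex taken as formed. At the start C6 is bound to B5 and already reaches the fourth site on Pd1. The neural network potential OrbMol v2 produced structures and energies.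

Blind to any calculation, the forecaster saw a cationic palladium centre with the thienyl carbon already leaning into the open site, and judged that little reorganisation was needed beyond sliding that carbon from boron to metal. The thienyl ipso carbon looked electron-rich, with a ring able to donate through its π system, and the borate looked strongly nucleophilic, its negative charge lying beside a cationic metal. Against this the forecaster set a moderate cost at the site facing the phosphine and a weak, lengthening oxygen tether, while the large phosphine and indolyl groups pressed the thienyl carbon toward boron without blocking it. The forecaster therefore anticipated a small barrier, smaller than a less electron-rich aryl group would meet. The product traded a charge-separated ion pair for a neutral diorganopalladium holding a weakly bound boric acid, and that neutralisation, with the strong new metal-carbon bond, promised a clearly downhill step in the gas phase, offset in part by the weakened oxygen donor. The saddle point was placed early to middling, with the forming bond somewhat longer than a finished one and the breaking bond stretched only modestly.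

The calculated geometries come first. The bond Pd1-C6 is completed, and C6-B5 is lost. Around Pd1, C6 faces P3 and O4 faces C2 at the top. Pd1-C6 is 2.30 Å at the outset, 2.11 Å at the top and 2.04 Å at the finish. The forecast of 2.23 Å for the forming bond at the saddle point lay 0.12 Å too long. At the outset C6-B5 is 1.67 Å, at the top 2.00 Å. The guess for the breaking bond at the saddle point, 1.88 Å, lay 0.12 Å too short. B5-O4 is 1.54 Å at the outset, 1.48 Å at the top and 1.40 Å at the finish. At the outset the angle Pd1-C6-B5 is 86°, at the top 79°. Pd1-O4 goes from 2.13 Å at the outset to 2.15 Å at the top. Pd1-C2 stays at 1.98 Å throughout. The potential was built to copy ωB97M-V with def2-TZVPD. The energies of the path follow from these geometries. Barriers start from the starting form, in gas-phase electronic energy. The step requires a climb of 7.7 kcal/mol to the saddle point. A single initial conformer stands behind the barrier. The guess of 9.0 kcal/mol for the barrier ended up 1.3 kcal/mol too high. Counted from the start, the final form is 9.0 kcal/mol lower. On end minus start the forecaster named -17.0 kcal/mol, which is 8.0 kcal/mol too low. The final form lies behind a barrier of 16.7 kcal/mol for the way back.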